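Look at the step as drawn, `c1coc([C:5](/[CH:4]=[CH:8]\[CH:11]=[CH2:3])=[CH:10]/[CH:1]=[CH2:2])n1>>c1coc([C:5]2=[CH:4]/[CH:8]=[CH:11]\[CH2:3][CH2:2]/[CH:1]=[CH:10]\2)n1`, and ask what sits on the atoms that react. C3 and C2 are the two ends of the chain, and each is a bare methylene end. Their neighbours, C11 and C1, each carry one hydrogen and no group. The oxazole ring stands on C5, inside the chain, between C4 and C10. How far is that from the ends? C5 lies three bonds from C2 and four bonds from C3, so you are looking at a chain with its one substituent off centre.

What must change? The new bond is C3-C2. Each of C3-C11, C8-C4, C5-C10 and C1-C2 drops to a single bond, and each of C11-C8, C4-C5 and C10-C1 rises to a double bond. The product as drawn holds an eight-membered ring of carbon atoms, with the oxazole ring attached to it. As drawn, from left to right, this step is an 8 pi electrocyclic ring closure of an octatetraene. The barrier is counted from the lowest conformer of the tetraene; the reactant end of the computed path is a coiled form of the chain that lies above that conformer, so a height counted from that end is smaller and is not the barrier of the reaction.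

The saddle point and the minima on both sides were optimised at B3LYP-D3(BJ)/def2-SVP, and every other level you meet today is a single point on those geometries. So what do you want to know? How high is the barrier, and how far does that number differ from level to level? Before any number: energies are given in electronic energy at B3LYP-D3(BJ)/def2-SVP in the gas phase and a barrier is counted from the reactant at its lowest located minimum, unless something else is named.

Take the levels by name, one functional after another, and within a functional one basis set after another. Start with the shifts, and keep the structures as they are. For your opening comparison, from B3LYP-D3(BJ)/def2-SVP to B3LYP/6-31G(d)//B3LYP-D3(BJ)/def2-SVP the barrier, counted from the reactant at its lowest located minimum, rises by 2.5 kcal/mol; both barriers are in electronic energy in the gas phase. Now the next name on your list: from B3LYP-D3(BJ)/def2-SVP to B3LYP-D3(BJ)/6-31G(d)//B3LYP-D3(BJ)/def2-SVP the barrier, counted from the reactant at its lowest located minimum, moves by 0.0 kcal/mol: the two values count as about the same; both barriers are in electronic energy in the gas phase. Turn to the second functional, and from B3LYP-D3(BJ)/def2-SVP to ωB97X-D/def2-SVP//B3LYP-D3(BJ)/def2-SVP the barrier, counted from the reactant at its lowest located minimum, rises by 3.0 kcal/mol; both barriers are in electronic energy in the gas phase. Change its basis set, and from B3LYP-D3(BJ)/def2-SVP to ωB97X-D/6-311+G(d,p)//B3LYP-D3(BJ)/def2-SVP the barrier, counted from the reactant at its lowest located minimum, rises by 4.5 kcal/mol; both barriers are in electronic energy in the gas phase. One name remains: from B3LYP-D3(BJ)/def2-SVP to ωB97M-V/def2-TZVP//B3LYP-D3(BJ)/def2-SVP the barrier, counted from the reactant at its lowest located minimum, rises by 5.6 kcal/mol; both barriers are in electronic energy in the gas phase.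

And the barriers themselves? You begin at the geometry's own level, with a barrier of 11.6 kcal/mol at B3LYP-D3(BJ)/def2-SVP in the gas phase, in electronic energy, above the reactant at its lowest located minimum. Your list then opens with a barrier of 14.1 kcal/mol at B3LYP/6-31G(d)//B3LYP-D3(BJ)/def2-SVP in the gas phase, in electronic energy, above the reactant at its lowest located minimum. Beside it stands a barrier of 11.6 kcal/mol at B3LYP-D3(BJ)/6-31G(d)//B3LYP-D3(BJ)/def2-SVP in the gas phase, in electronic energy, above the reactant at its lowest located minimum. The next entry is a barrier of 14.6 kcal/mol at ωB97X-D/def2-SVP//B3LYP-D3(BJ)/def2-SVP in the gas phase, in electronic energy, above the reactant at its lowest located minimum. After that you read a barrier of 16.1 kcal/mol at ωB97X-D/6-311+G(d,p)//B3LYP-D3(BJ)/def2-SVP in the gas phase, in electronic energy, above the reactant at its lowest located minimum. The list closes with a barrier of 17.2 kcal/mol at ωB97M-V/def2-TZVP//B3LYP-D3(BJ)/def2-SVP in the gas phase, in electronic energy, above the reactant at its lowest located minimum.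

What about the energy between the two sides of the step? Go through the same names once more. The geometry's own level gives a -14.5 kcal/mol reaction energy at B3LYP-D3(BJ)/def2-SVP in the gas phase, in electronic energy, between the reactant and the product, each at its lowest located minimum. Your list opens with a -12.5 kcal/mol reaction energy at B3LYP/6-31G(d)//B3LYP-D3(BJ)/def2-SVP in the gas phase, in electronic energy, between the reactant and the product, each at its lowest located minimum. Beside it stands a -14.1 kcal/mol reaction energy at B3LYP-D3(BJ)/6-31G(d)//B3LYP-D3(BJ)/def2-SVP in the gas phase, in electronic energy, between the reactant and the product, each at its lowest located minimum. The next entry is a -19.4 kcal/mol reaction energy at ωB97X-D/def2-SVP//B3LYP-D3(BJ)/def2-SVP in the gas phase, in electronic energy, between the reactant and the product, each at its lowest located minimum. After that you read a -16.2 kcal/mol reaction energy at ωB97X-D/6-311+G(d,p)//B3LYP-D3(BJ)/def2-SVP in the gas phase, in electronic energy, between the reactant and the product, each at its lowest located minimum. The list closes with a -15.5 kcal/mol reaction energy at ωB97M-V/def2-TZVP//B3LYP-D3(BJ)/def2-SVP in the gas phase, in electronic energy, between the reactant and the product, each at its lowest located minimum.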